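The forecaster thought of a carbene as soon as it saw `[H]/[O+:3]=[C-:4]\[CH2:2]C`. It reasoned that the charges drawn on O3 and C4 are one way of writing a divalent carbon that carries a hydroxyl group and an ethyl group. The forecaster pictured the oxygen lone pair feeding into the empty orbital on C4, and it thought that this donation lets the species exist as a minimum.

Let us put on the board what the drawings alone tell us. H2 starts on C2 and ends on C4. C2-H2 breaks and C4-H2 forms. O3 keeps its own hydrogen throughout, the methyl group stays on C2, and the product is `C/[CH:2]=[CH:4]/[OH:3]`. The three reacting atoms C2, H2 and C4 make a ring of three atoms at the saddle point.

Now the forecaster's line on the barrier. It reasoned that the carbene would have to give up part of the support from oxygen while the new double bond pays it back. The forecaster argued that the filled orbital on C4 should make that carbon reluctant to take up the migrating hydrogen. It thought that the methyl group on C2 would help slightly by steadying positive charge that might develop there.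

On the geometry, the forecaster pictured the hydrogen bridging the two carbons, about midway. It reasoned that the stabilised carbene should push the transition state later, and it expected the driving force to pull it back again. The forecaster concluded that the look would be central, and it guessed the forming bond to be somewhat longer than the breaking one.

We turn to the optimised saddle point, and we take the forming bond to begin with. There we find C4-H2 at 1.30 Å at the transition state. For this distance, the forecast of 1.38 Å for C4-H2 came out 0.08 Å too long, which counts as a hit. The breaking partner comes next, and the structure has C2-H2 at 1.35 Å. The forecast of 1.32 Å for C2-H2 came out 0.03 Å too short, which counts as a hit.

How far have the two bonds come? A word on conventions before we answer: the charges are IAO charges and the bond orders are of Wiberg's kind, in the IAO basis, at B3LYP-D3(BJ)/def2-SVP. On that scale, C4-H2 stands at 50% of its change in bond order at the transition state, and C2-H2 stands at 53% of its change in bond order. We also note that the two forming and breaking bonds have made 52% of their change in bond order on average. As to where the saddle point lies along the path, the blind forecast that the transition state would be central holds: this is a central transition state.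

What remains is the height of the climb. Our convention for energies: the level is M06-2X/def2-TZVP//B3LYP-D3(BJ)/def2-SVP in the gas phase and the energies are given in electronic energy, unless something else is named; a barrier is counted from the minimum at the reactant end of the path. The migration of H2 costs a 21.3 kcal/mol barrier in electronic energy above the minimum at the reactant end of the path at M06-2X/def2-TZVP//B3LYP-D3(BJ)/def2-SVP in the gas phase. Set against that number, the blind forecast of 28.0 kcal/mol for the barrier in electronic energy above the minimum at the reactant end of the path at M06-2X/def2-TZVP//B3LYP-D3(BJ)/def2-SVP in the gas phase came out 6.7 kcal/mol too high.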